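`C/[N+:8]([O-:6])=[CH:1]/c1cccs1.OC[C:2]#[CH:3]`

Two bonds have to be made, C1-C2 and O6-C3, and I read them off the drawing: `C/[N+:8]([O-:6])=[CH:1]/c1cccs1.OC[C:2]#[CH:3]>>C[N:8]1[O:6][CH:3]=[C:2](CO)[C@@H:1]1c1cccs1`. C1 carries the thiophene ring and one hydrogen, and it is doubly bonded to N8. N8 carries the methyl group and O6. N8 has the positive formal charge and O6 the negative one. C2 and C3 are the two alkyne carbons. C2 carries the hydroxymethyl group and C3 carries a hydrogen. C1-N8 drops to a single bond. C2-C3 is a triple bond on the left and a double bond on the right. I walk round the new ring in the product: N8, O6, C3, C2, C1. That makes five atoms. The step drawn here, read from left to right, is a 1,3-dipolar cycloaddition of a nitrone to an alkyne.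

The bonds are settled, so I turn to the energy. How high is the barrier? How far does that number differ from level to level? The saddle point and the minima on both sides were optimised at B3LYP-D3(BJ)/def2-SVP. Every other level is a single point on those structures. Unless something else is named, an energy here is an electronic energy at B3LYP-D3(BJ)/def2-SVP in the gas phase and a barrier is counted from the complex of the two partners. I start with the level that made the structures, where the calculation gives a barrier that comes to 18.5 kcal/mol in electronic energy above the complex of the two partners at B3LYP-D3(BJ)/def2-SVP in the gas phase. Next on my list I write down a barrier that comes to 20.9 kcal/mol in electronic energy above the complex of the two partners at B3LYP/def2-SVP//B3LYP-D3(BJ)/def2-SVP in the gas phase. I move to another name and note a barrier that comes to 18.5 kcal/mol in electronic energy above the complex of the two partners at M06-2X/6-31G(d)//B3LYP-D3(BJ)/def2-SVP in the gas phase. That name returns with another basis set, and there I find a barrier that comes to 22.5 kcal/mol in electronic energy above the complex of the two partners at M06-2X/def2-TZVP//B3LYP-D3(BJ)/def2-SVP in the gas phase. The list closes with a barrier that comes to 19.2 kcal/mol in electronic energy above the complex of the two partners at PBE0-D3(BJ)/def2-TZVP//B3LYP-D3(BJ)/def2-SVP in the gas phase.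

Now the two ends of the path. How much energy separates them? I keep the same order and begin with a reaction energy that comes to -35.8 kcal/mol in electronic energy between the minima at the two ends of the path at B3LYP-D3(BJ)/def2-SVP in the gas phase. Then I write down a reaction energy that comes to -34.7 kcal/mol in electronic energy between the minima at the two ends of the path at B3LYP/def2-SVP//B3LYP-D3(BJ)/def2-SVP in the gas phase. Next comes a reaction energy that comes to -43.2 kcal/mol in electronic energy between the minima at the two ends of the path at M06-2X/6-31G(d)//B3LYP-D3(BJ)/def2-SVP in the gas phase. The entry after that is a reaction energy that comes to -36.2 kcal/mol in electronic energy between the minima at the two ends of the path at M06-2X/def2-TZVP//B3LYP-D3(BJ)/def2-SVP in the gas phase. My list of these closes with a reaction energy that comes to -39.1 kcal/mol in electronic energy between the minima at the two ends of the path at PBE0-D3(BJ)/def2-TZVP//B3LYP-D3(BJ)/def2-SVP in the gas phase.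

Back to the saddle point. By how much does each barrier differ from the one I started with? I go through the levels in the same order. Set against B3LYP-D3(BJ)/def2-SVP, B3LYP/def2-SVP//B3LYP-D3(BJ)/def2-SVP raises the barrier, counted from the complex of the two partners, by 2.4 kcal/mol; both barriers are in electronic energy in the gas phase. I take the next one. Set against B3LYP-D3(BJ)/def2-SVP, M06-2X/6-31G(d)//B3LYP-D3(BJ)/def2-SVP moves the barrier, counted from the complex of the two partners, by 0.0 kcal/mol: the two values count as about the same; both barriers are in electronic energy in the gas phase. Now the same name with the other basis set. Set against B3LYP-D3(BJ)/def2-SVP, M06-2X/def2-TZVP//B3LYP-D3(BJ)/def2-SVP raises the barrier, counted from the complex of the two partners, by 4.0 kcal/mol; both barriers are in electronic energy in the gas phase. One level remains on my list. Set against B3LYP-D3(BJ)/def2-SVP, PBE0-D3(BJ)/def2-TZVP//B3LYP-D3(BJ)/def2-SVP moves the barrier, counted from the complex of the two partners, by 0.7 kcal/mol: the two values count as about the same; both barriers are in electronic energy in the gas phase.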